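`CO/[CH:4]=[CH:5]/CCC/[CH:7]=[C:6](\F)[CH:8]=[CH2:2]`

A: A methoxy group sits on C4 and a fluorine on C6, in `CO/[CH:4]=[CH:5]/CCC/[CH:7]=[C:6](\F)[CH:8]=[CH2:2]>>CO[C@@H:4]1[CH2:2][CH:8]=[C:6](F)[C@@H:7]2CCC[C@H:5]21`.

B: What links the two reacting parts?

A: C5 carries a three-carbon chain that runs to C7. C2 is a bare methylene end. C2-C4 and C7-C5 form, C8-C6 rises to a double bond, and C2-C8, C6-C7 and C4-C5 each drop to a single bond. The product has a six-membered ring fused to a five-membered ring, and at the saddle point the ring fusion is trans.

The step drawn here, read from left to right, is an intramolecular Diels-Alder reaction.

B: How high should the barrier be, from the structures alone?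

A: The forecaster reasoned that the methoxy group would make C4-C5 electron rich. It judged that the fluorine would withdraw by induction and donate as well. The pairing should then be neither strongly normal nor strongly inverse. The barrier should stay near that of an unactivated intramolecular case. The forecaster thought the tether would lower it against a bimolecular reaction, but twist in the trans arrangement should offset part of that.

B: And the energy of the whole step?

A: The forecaster reasoned that trading pi bonds for sigma bonds should run strongly downhill. It assumed that the trans-fused product would be about as stable as the cis one. It also reasoned, mistakenly, that the step would sacrifice no conjugation in the reactant, when in fact the conjugation of both the diene and the enol ether is lost.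

B: So what does the saddle point cost?

A: What follows is electronic energy at ωB97M-V/def2-TZVP on geometries from B3LYP-D3(BJ)/def2-SVP in the gas phase, with each barrier counted from the reactant at its lowest located minimum, wherever nothing else is named. The calculation finds a barrier that comes to 36.1 kcal/mol above the reactant at its lowest located minimum, in electronic energy at ωB97M-V/def2-TZVP//B3LYP-D3(BJ)/def2-SVP in the gas phase.

The blind forecast of 24.0 kcal/mol for the barrier in electronic energy above the reactant at its lowest located minimum at ωB97M-V/def2-TZVP//B3LYP-D3(BJ)/def2-SVP in the gas phase came out 12.1 kcal/mol too low.

B: Now add zero-point energy.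

A: That gives a barrier that comes to 36.2 kcal/mol above the reactant at its lowest located minimum, in electronic energy with zero-point energy at ωB97M-V/def2-TZVP//B3LYP-D3(BJ)/def2-SVP in the gas phase.

B: Enthalpy?

A: Here the step has a barrier that comes to 35.1 kcal/mol above the reactant at its lowest located minimum, in enthalpy at ωB97M-V/def2-TZVP//B3LYP-D3(BJ)/def2-SVP in the gas phase.

B: And free energy?

A: The harmonic treatment yields a barrier that comes to 39.2 kcal/mol above the reactant at its lowest located minimum, in free energy (harmonic, 1 atm) at ωB97M-V/def2-TZVP//B3LYP-D3(BJ)/def2-SVP in the gas phase.

B: What changes with low modes after Grimme?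

A: Each vibration's entropy lies between that of a harmonic oscillator and that of a free rotor, the softer the vibration the closer to the rotor, while zero-point energy and enthalpy stay harmonic. That treatment yields a barrier that comes to 38.0 kcal/mol above the reactant at its lowest located minimum, in free energy (low modes after Grimme, 1 atm) at ωB97M-V/def2-TZVP//B3LYP-D3(BJ)/def2-SVP in the gas phase.

B: And the other standard state?

A: The harmonic route arrives at a barrier that comes to 39.2 kcal/mol above the reactant at its lowest located minimum, in free energy (harmonic, 1 M) at ωB97M-V/def2-TZVP//B3LYP-D3(BJ)/def2-SVP in the gas phase. The Grimme route arrives at a barrier that comes to 38.0 kcal/mol above the reactant at its lowest located minimum, in free energy (low modes after Grimme, 1 M) at ωB97M-V/def2-TZVP//B3LYP-D3(BJ)/def2-SVP in the gas phase.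

B: Where does the step lead?

A: The step has a reaction energy that comes to -33.0 kcal/mol between the minima at the two ends of the path, in electronic energy at ωB97M-V/def2-TZVP//B3LYP-D3(BJ)/def2-SVP in the gas phase. Its path also shows a reaction energy that comes to -28.3 kcal/mol between the minima at the two ends of the path, in electronic energy at B3LYP-D3(BJ)/def2-SVP in the gas phase. The calculation also holds a reaction energy that comes to -32.8 kcal/mol between the reactant and the product, each at its lowest located minimum, in electronic energy at ωB97M-V/def2-TZVP//B3LYP-D3(BJ)/def2-SVP in the gas phase.

The blind forecast of -38.0 kcal/mol for the reaction energy in electronic energy between the reactant and the product, each at its lowest located minimum at ωB97M-V/def2-TZVP//B3LYP-D3(BJ)/def2-SVP in the gas phase came out 5.2 kcal/mol too low.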